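Given the reaction `n1(Cc2ccc(cc2)N)cnc2ncnc-2[c:4]1[O-:8].[CH2:3]([Br:1])c1ccc(F)cc1>>Fc1ccc(cc1)[CH2:3][O:8][c:4]1c2ncnc-2ncn1Cc1ccc(N)cc1.[Br-:1]`, the forecaster reasoned that O8 should attack C3 while bromide leaves in a single concerted step. The drawing shows a halide displacement at carbon by an aryloxide. As drawn, the substrate carries its formal negative charge on O8, which is bonded to the ring carbon C4, and the fluorobenzyl bromide carries its bromine on the methylene carbon C3. In the products O8-C3 is a new bond and C3-Br1 is lost.

The forecaster reasoned that a bare anion should bring the electronic energy of the transition state slightly below the separate molecules. It reasoned that the charge on O8 would spread through the fused ring system with its ring nitrogens, which should make this oxide less basic than a simple alkoxide and raise the intrinsic barrier. The forecaster expected the benzylic carbon to work the other way, with the adjacent ring conjugating with the p-like orbital at C3. Bromide should be a good leaving group. The forecaster argued that joining two molecules into one would cost free energy, and that this cost would outweigh the electronic gain and yield the net barrier.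

For the geometry, the forecaster thought that a benzylic transition state would have both partial bonds fairly long. The breaking C3-Br1 bond should be stretched moderately from its length in the reactant, and the forming O8-C3 bond should be fairly long as well.

OrbMol v2 (a neural network potential) yielded the coordinates and energies. Gas-phase free energy (298 K, 1 atm, low modes treated after Grimme) is meant, counted from the separate molecules, if nothing else is said. The reactants face a 20.1 kcal/mol barrier. The blind forecast of 9.0 kcal/mol for the barrier came out 11.1 kcal/mol too low. The step comes with a 15.3 kcal/mol reaction energy between the separate, relaxed molecules of both sides. The path was followed from one starting conformer.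

Now the geometry of the saddle point. GFN2-xTB yielded both the charges and the Wiberg bond orders. Around the reacting centre, the computation shows O8-C3-Br1 at 165° in the transition structure and a bond order of 1.34 for C4-O8 at the saddle point. For the forming bond, the computed structure shows O8-C3 at 1.88 Å at the saddle and a bond order of 0.42 for O8-C3. The forecast of 2.03 Å for O8-C3 came out 0.15 Å too long. In the product, this bond stands as O8-C3 at 1.46 Å at the end of the path.

On the leaving side, the reactant has C3-Br1 of length 1.98 Å at the reactant end of the path. The saddle point has a C3-Br1 length of 2.68 Å in the transition structure and a bond order of 0.34 for C3-Br1. The forecast of 2.36 Å for C3-Br1 turned out 0.32 Å too short. The potential stands in for ωB97M-V/def2-TZVPD. The uphill reaction energy belongs to the gas phase, where nothing solvates the small halide ion; in a polar solvent such an alkylation as a rule runs downhill.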